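Look with the forecaster at these structures, class, and keep your eye on the oxygen anion: `c1cncc(c1)/N=N/c1c(nn(C(=S)N)[c:7]1[O-:2])-c1ccc(cc1)[N+]([O-])=O.[CH3:1][Cl:4]>>n1c(c(/N=N/c2cnccc2)[c:7](n1C(=S)N)[O:2][CH3:1])-c1ccc([N+]([O-])=O)cc1.[Cl-:4]`. The forecaster thought the nucleophile should be weak. What was that thought built on? The forecaster reasoned that the charge on O2 would spread through C7 into the ring. It argued that the azo link, the nitrophenyl group and the thiocarbamoyl group should all act as strong acceptors. The forecaster also thought that the amino hydrogens of the thiocarbamoyl group might lie close to O2 and hold the charge further. It concluded that this anion should be far less basic than a simple phenoxide.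

As drawn, the step is an SN2 attack on an alkyl halide by an aryloxide. You can read the changes off the drawing: O2-C1 forms, C1-Cl4 breaks, and Cl4 leaves as chloride.

What would a weak nucleophile do to the energy? The forecaster expected that methylating such an anion and releasing a bare chloride would be close to thermoneutral or somewhat uphill. It expected the saddle point to lie clearly above the separated partners in electronic energy. It reasoned that joining two molecules into one at standard pressure should add a further cost in free energy. Those two parts would make up its barrier.

And the shape of the transition state? The forecaster reasoned that it should be late, since the step would be not strongly downhill and the nucleophile poor. It expected C1-Cl4 to be clearly stretched beyond its normal length. It expected O2-C1 to be fairly advanced too.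

Now the calculation. Before any energy, you need the ground rules: the measure is gas-phase free energy (Grimme's treatment of low modes, 298 K, 1 atm), from the separate molecules, unless said otherwise. Both energies and geometries were obtained with a neural network potential, OrbMol v2. How high is the climb? The calculation yields a barrier of 34.8 kcal/mol. The blind forecast of 27.0 kcal/mol for the barrier was 7.8 kcal/mol too low. The path started from one starting conformer.

Turn to the bonds. What do they look like at the transition state? GFN2-xTB provided charges and Wiberg bond orders. The optimised structure shows O2-C1 with a bond order of 0.48 at the saddle and C1-Cl4 with a bond order of 0.37. Beside them stands C7-O2 with a bond order of 1.30. And the three reacting atoms? There you find O2-C1-Cl4 at 178° at the saddle point.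

How long are the two bonds? As a yardstick for the forming bond you have an O2-C1 separation of 1.48 Å in the path's last minimum. Beside it the calculation places O2-C1 measuring 1.83 Å at the saddle. The forecast of 1.90 Å for O2-C1 turned out 0.07 Å too long. The bond that breaks shows a C1-Cl4 separation of 1.80 Å at the reactant end of the path, and then C1-Cl4 measuring 2.43 Å in the transition state. The guess of 2.25 Å for C1-Cl4 came out 0.18 Å too short. The potential was built to copy ωB97M-V with def2-TZVPD.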